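`CC(C)[C:8](=[O:9])[Si:6](C)(C)C`

An isopropyl group and a trimethylsilyl group sit on the carbonyl carbon C8 in the reaction drawn as `CC(C)[C:8](=[O:9])[Si:6](C)(C)C>>CC(C)[C:8][O:9][Si:6](C)(C)C`. As drawn, from left to right, this step is a 1,2-shift of silicon from carbon to oxygen in an acylsilane. In the reactant, C8 carries three substituents: the isopropyl group through a carbon-carbon single bond, the silicon atom Si6 through a carbon-silicon single bond, and the oxygen atom O9 through a double bond. O9 is terminal: C8 is its sole neighbour, and it bears neither a hydrogen nor a formal charge. Si6 has four neighbours, namely C8 and three methyl groups. The isopropyl group is attached to C8 through its central carbon, which bears two methyl groups and a hydrogen. The reactant is neutral and contains no ring, and both sides of the arrow hold the same atoms. One molecule is therefore converted into an isomer, and a single silicon centre changes its partner. Si6-C8 breaks. Si6-O9 forms. C8-O9 drops to a single bond. The three methyl groups on Si6 and the isopropyl group on C8 appear unchanged on both sides of the arrow. The new connection in the product is the link between silicon and oxygen: O9 now bears two single bonds, one to C8 and one to Si6. C8 now bears two substituents, the isopropyl group and O9, with neither a hydrogen nor a formal charge, and is drawn as a neutral carbene carbon. Si6 keeps four neighbours, with O9 in the place that C8 held. B3LYP-D3(BJ)/def2-SVP, gas phase, for energies, geometries and harmonic frequencies alike; in this class one molecule passes through the saddle point, and both barriers count from the reactant at its lowest located minimum. Zero-point energy is what a molecule's vibrations keep at absolute zero; a barrier takes in its change from starting point to saddle point. A correction of -1.2 kcal/mol leads from 37.6 kcal/mol in electronic energy to 36.4 kcal/mol with zero-point energy. Over 81 counted reactions of the class: a median of -0.7 kcal/mol, -1.1 kcal/mol to -0.4 kcal/mol for four in five. What to try on a further reaction of the class: take off 0.7 kcal/mol, allow a margin of 0.4 kcal/mol; at least four cases in five stayed inside that. What the median correction gives here, 36.9 kcal/mol, misses the computed 36.4 kcal/mol by 0.5 kcal/mol: outside the margin.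

How often such an estimate holds was counted on some computed cases of the class; for further cases it may hold less often.

B3LYP-D3(BJ)/def2-SVP puts this step's electronic barrier too high: on the same geometries ωB97M-V/def2-TZVP gives 30.2 kcal/mol.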